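At the reactant end of the path stand the two partners of this reaction: `COC(=O)[N-:3][N+:8](C)=[CH2:2].C[C:1]#[C:6]c1ncco1>>COC(=O)[N:3]1[N:8](C)[CH2:2][C:1](C)=[C:6]1c1ncco1`. The step drawn here, read from left to right, is a 1,3-dipolar cycloaddition of an azomethine imine to an alkyne.

In the azomethine imine, N3 carries the methoxycarbonyl group and a formal negative charge. N3 is bonded to N8, which carries a methyl group, a formal positive charge and a double bond to the methylene end C2. In the alkyne, C1 carries a methyl group and C6 carries a five-membered ring with one oxygen and one nitrogen in it, and a triple bond joins C1 to C6.

Two bonds form, C2-C1 and N3-C6. C2-N8 drops to a single bond, and C1-C6 is drawn as a double bond on the product side. In the drawn product, N3, N8, C2, C1 and C6 make up a ring. N3 keeps the methoxycarbonyl group, N8 keeps its methyl group, C1 keeps its methyl group and C6 keeps its ring. Both nitrogen atoms are drawn there with no formal charge.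

For the numbers along the path, unless the sentence names something else, read every energy as electronic energy at B3LYP-D3(BJ)/def2-SVP in the gas phase and every barrier as measured from the complex of the two partners. Likewise, bond orders are Wiberg bond orders in the IAO basis. The atoms to watch are C2 with C1, and N3 with C6. 25% into the stretch of the path in which the bonds change, the electronic energy at B3LYP-D3(BJ)/def2-SVP in the gas phase stands at 11.8 kcal/mol above the complex of the two partners; C2-C1 is 2.25 Å long (bond order 0.26), N3-C6 is 2.47 Å long (0.15).

Where does the transition state lie? The transition state comes at 29% of the stretch of the path in which the bonds change. How far have the bond changes come at that saddle point? Judged by how far the bond changes have come at the transition state, 25% on average (under 40% early, over 60% late), the transition state is early; the per cent of the stretch says where it lies on the way, which is another measure.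

How high is the barrier? The calculation gives a barrier of 11.9 kcal/mol at B3LYP-D3(BJ)/def2-SVP in the gas phase, in electronic energy, above the complex of the two partners. Beside it stands a barrier of 14.5 kcal/mol at ωB97M-V/def2-TZVP//B3LYP-D3(BJ)/def2-SVP in the gas phase, in electronic energy, above the complex of the two partners.

Do the two new bonds change together or one after the other? Along the path C2-C1 changes before N3-C6. At which points of the stretch does each of them reach its midway mark? C2-C1 is half changed at 38% of the stretch of the path in which the bonds change, and N3-C6 is half changed at 66% of that stretch. As for its overall form, the path has a single stage.

Turn now to the same two pairs of atoms, C2 with C1 and N3 with C6, further down the far side of the saddle point. 74% into the stretch of the path in which the bonds change, the electronic energy at B3LYP-D3(BJ)/def2-SVP in the gas phase stands at 12.1 kcal/mol below the complex of the two partners; C2-C1 is 1.57 Å long (bond order 0.92), N3-C6 is 1.93 Å long (0.63).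

The path goes on beyond the point at 74% of that stretch: the energy there is still 41.3 kcal/mol above the minimum at the product end of the path. The step comes with a -53.4 kcal/mol reaction energy at B3LYP-D3(BJ)/def2-SVP in the gas phase, in electronic energy, between the minima at the two ends of the path.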